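In `Cl[C:8]([CH:10]=[C:7]=[O:2])=[O:5].C=C[CH:3]=[O:9]>>C=C[C@@H:3]1[O:5][C:8](Cl)=[CH:10][C:7](=[O:2])[O:9]1`, the bonds that have to be made are O5-C3 and C7-O9, and no bond between two atoms is lost outright. As drawn, from left to right, this step is a [4+2] cycloaddition of an alpha-oxoketene with a carbonyl compound to a 1,3-dioxin-4-one. The left side holds two molecules. The alpha-oxoketene is `[O:2]=[C:7]=[CH:10][C:8](=[O:5])Cl`: its ketene unit runs from O2 through C7 to C10, and C10, which bears one hydrogen, is joined to C8, the carbon of an acid chloride group with chlorine and the carbonyl oxygen O5. The carbonyl compound is propenal, `C=C[CH:3]=[O:9]`: its aldehyde carbon C3 bears one hydrogen and a vinyl group and is double-bonded to O9. The right side holds one molecule, `C=C[C@H:3]1[O:9][C:7](=[O:2])[CH:10]=[C:8](Cl)[O:5]1`, with a six-membered ring in the sequence C3, O5, C8, C10, C7, O9. C3-O9 drops to a single bond, O5-C8 drops to a single bond and C10-C7 drops to a single bond, while C8-C10 rises to a double bond. In the product, C3 bears the ring oxygens O5 and O9, its hydrogen and the vinyl group, and it is drawn as a stereocentre with a defined configuration. The ring carbon C7 carries the carbonyl oxygen O2, and the ring carbon C8 carries the chlorine. Both levels are run on one set of geometries, from B3LYP-D3(BJ)/def2-SVP; each reaction energy is taken between the separate, relaxed molecules of the two sides; the energies are electronic, in the gas phase. The reaction energy of this step is -16.4 kcal/mol at B3LYP-D3(BJ)/def2-SVP, -10.6 kcal/mol at B3LYP-D3(BJ)/def2-TZVP; the shift is +5.8 kcal/mol. In this class, with 473 steps counted, the shift has a median of +7.6 kcal/mol, eight of ten from +6.4 kcal/mol to +9.2 kcal/mol; this step, one of those counted, lies under that span. Given a further step of the class, add 7.6 kcal/mol to the value at B3LYP-D3(BJ)/def2-SVP, and the result estimates its reaction energy at B3LYP-D3(BJ)/def2-TZVP, give or take 1.6 kcal/mol, that span's farthest reach from its median; it is the shift's spread that the margin measures: how near either level comes to the true value is another matter. For this step the rule yields -16.4 kcal/mol plus 7.6 kcal/mol, that is -8.8 kcal/mol; the calculation at B3LYP-D3(BJ)/def2-TZVP has -10.6 kcal/mol, a gap of 1.8 kcal/mol, outside the margin. With the geometries unchanged, a better level, ωB97M-V/def2-TZVP, gives this step a reaction energy of -18.3 kcal/mol.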